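Start with what is drawn. In the reactant `C[CH-:6]/[O+]=[C:8](/O)[CH3:5]` the carbon C6 carries a formal negative charge, a methyl group and one hydrogen, and it is bonded to an oxygen that carries the formal positive charge. That oxygen is doubly bonded to C8, and C8 bears a hydroxyl group and the methyl carbon C5. In the product `C[CH2:6]O[C:8](O)=[CH2:5]` both formal charges are gone. To get there, C5-H5 breaks and C6-H5 forms, while C8-C5 rises to a double bond and the double bond between C8 and the positively charged oxygen drops to a single bond. No other atom changes its neighbours.

The forecaster reasoned that the hydrogens on C5 should be acidic because C5 stands next to the positively charged carbon-oxygen unit. It reasoned that C6 should be a very strong base. With such a matched pair and with both charges cancelled in the product, the forecaster expected a small barrier. It thought that the bent path of the hydrogen and a twist of the reactant would cost something. The forecaster pictured H5 as only starting to leave C5, so that the old bond should be stretched moderately and the new one should still be long. It argued that bond order should be lost faster on stretching than it is gained on approach, so the breaking bond was expected to be further along than the forming one.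

Now the geometry of the saddle point. The optimised structure has C6-H5 at 1.73 Å and C5-H5 at 1.26 Å at the transition state. For the breaking bond, the forecast of 1.26 Å for C5-H5 is exactly the calculated value and counts as a hit. The forecast of 1.48 Å for C6-H5 is 0.25 Å shorter than the calculated value.

How far has each bond come? A word on the scale: by bond order is meant the Wiberg bond order in the IAO basis, by charge the IAO charge, at B3LYP-D3(BJ)/def2-SVP. On that scale C5-H5 has covered 31% of the way to its product bond order at the transition state, and C6-H5 has covered 29% of the way to its product bond order. As for the course of the hydrogen shift, along the path C5-H5 and C6-H5 change together. The blind forecast that C5-H5 would be further along than C6-H5 at the transition state stays open: the calculation does not settle it. Where the saddle point lies between the two ends is stated plainly: this is an early transition state.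

That leaves the energies, and their convention comes with them: the level is ωB97M-V/def2-TZVP//B3LYP-D3(BJ)/def2-SVP in the gas phase and the energies are given in electronic energy, unless something else is named; a barrier is counted from the minimum at the reactant end of the path. The calculation finds a barrier of 2.2 kcal/mol in electronic energy above the minimum at the reactant end of the path at ωB97M-V/def2-TZVP//B3LYP-D3(BJ)/def2-SVP in the gas phase. On the height of this climb, the blind forecast of 7.0 kcal/mol for the barrier in electronic energy above the minimum at the reactant end of the path at ωB97M-V/def2-TZVP//B3LYP-D3(BJ)/def2-SVP in the gas phase lies 4.8 kcal/mol over the calculated value. The step ends with a -58.8 kcal/mol reaction energy in electronic energy between the minima at the two ends of the path at ωB97M-V/def2-TZVP//B3LYP-D3(BJ)/def2-SVP in the gas phase.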